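The forecaster thought of the saturated ring carbons flanking the nitrogen on seeing `Fc1c(F)c(F)c(N2[CH2:8][CH:7]=[CH:2][CH2:5]2)c(F)c1F>>Fc1c(F)c(F)c(-n2[cH:8][cH:7][cH:2][cH:5]2)c(F)c1F.[H][H]`, and it reasoned that their two hydrogens would leave in one concerted event. The step drawn here, read from left to right, is a loss of dihydrogen from a five-membered ring (a 1,4-elimination across the ring). The ring holds the nitrogen, C8, C7, C2 and C5, and the nitrogen carries a pentafluorophenyl group on both sides of the arrow. C8 and C5 each give up one hydrogen and keep one other. In the drawn pyrrole, C8-C7 and C2-C5 are double bonds and C7-C2 is a single bond.

The forecaster reasoned that the barrier would be governed by the cost of stretching two strong carbon-hydrogen bonds while the new bond between the hydrogens was still only partly made. It argued that the pull of the pentafluorophenyl ring on the nitrogen lone pair would add to that cost. The forecaster assumed that a slight tightening of the transition state would also add to the free-energy barrier. The forecaster concluded that a synchronous elimination should stretch both carbon-hydrogen bonds equally. The carbon-hydrogen distance should lie clearly beyond its resting length, and the distance between the leaving hydrogens should remain longer than in free dihydrogen. The forecaster reasoned that the breaking bonds would stretch by a comparable fraction to the shortening of the forming bond. It concluded that the transition state should be central despite a strong driving force.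

The calculation locates a saddle point with a single imaginary frequency of 1672i cm-1, and the path has a single stage. Along that mode, H8-H5 makes up 56% of the stretching of the three forming and breaking bonds in the imaginary mode. H8-C8 makes up 22% of the stretching of the three forming and breaking bonds in the imaginary mode, and C5-H5 makes up 22% of the stretching of the three forming and breaking bonds in the imaginary mode.

The geometry can be taken one bond at a time, beginning with the pair of hydrogens. H8 and H5 start on different carbons, C8 and C5. The product dihydrogen has an H8-H5 distance of 0.76 Å at the product end of the path. The optimised transition state has an H8-H5 distance of 1.10 Å at the transition state. The forecast of 1.05 Å for H8-H5 came out 0.05 Å too short, which counts as a hit.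

The two breaking bonds start from an H8-C8 distance of 1.10 Å at the reactant end of the path and a C5-H5 distance of 1.11 Å. The computed transition state places them at an H8-C8 distance of 1.50 Å at the transition state. The forecast of 1.45 Å for H8-C8 came out 0.05 Å too short, which counts as a hit. As for the other breaking bond, H8-C8 at the transition state, 1.50 Å, and C5-H5, 1.50 Å, are about the same.

A length is one measure of progress along the path, and bond orders are another; by bond order is meant the Wiberg bond order in the IAO basis, by charge the IAO charge, at B3LYP-D3(BJ)/def2-SVP. The transition state carries a bond order of 0.40 for H8-H5 at the transition state, with a bond order of 0.48 for H8-C8 and a bond order of 0.48 for C5-H5. Within the ring, the same structure has a bond order of 1.23 for C8-C7, a bond order of 1.23 for C2-C5 and a bond order of 1.65 for C7-C2.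

The charges on the two departing hydrogens belong to the same account. The path starts with H8 with a charge of 0.14 e at the reactant end of the path and H5 with a charge of 0.14 e. The transition state has H8 with a charge of 0.00 e at the transition state and H5 with a charge of -0.01 e.

How far has each bond come by this point? H8-H5 has covered 40% of the way to its product bond order, and H8-C8 has covered 48% of the way to its product bond order. In the same way, C5-H5 has covered 48% of the way to its product bond order. At the transition state, H8-C8 and C5-H5 are about equally far along. Along the path H8-C8 and C5-H5 change together, and along the path H8-C8 and H8-H5 change together. On average the three forming and breaking bonds stand at 46% of their change in bond order at the transition state. The blind forecast that the transition state would be central holds: this is a central transition state.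

The energy of the step remains. Barriers are counted from the reactant at its lowest located minimum; unless something else is named they are given in free energy (harmonic, 1 atm), in the gas phase, at ωB97M-V/def2-TZVP//B3LYP-D3(BJ)/def2-SVP. Between the two sides of the arrow stands a reaction energy of -4.3 kcal/mol in free energy (harmonic, 1 atm) between the separate, relaxed molecules of the two sides at ωB97M-V/def2-TZVP//B3LYP-D3(BJ)/def2-SVP in the gas phase. The way over the transition state has a barrier in free energy (harmonic, 1 atm) above the reactant at its lowest located minimum at ωB97M-V/def2-TZVP//B3LYP-D3(BJ)/def2-SVP in the gas phase that comes to 50.1 kcal/mol. The blind forecast of 41.0 kcal/mol for the barrier in free energy (harmonic, 1 atm) above the reactant at its lowest located minimum at ωB97M-V/def2-TZVP//B3LYP-D3(BJ)/def2-SVP in the gas phase came out 9.1 kcal/mol too low.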